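The question is which bonds change in `c1coc([C:9]([O:8][CH2:7][CH:4]=[CH2:3])=[S:5])n1>>c1coc([C:9](=[O:8])[S:5][CH2:3][CH:4]=[CH2:7])n1`, between which atoms, and what barrier the step carries. The carbon C9 stands directly on the ring carbon that lies between the oxygen and the nitrogen of an oxazole ring. C9 also carries the sulfur S5 through a double bond and the oxygen O8 through a single bond. O8 bears an allyl group: its methylene carbon C7 is joined to the methine carbon C4, and C4 is double-bonded to the terminal methylene carbon C3. As drawn, from left to right, this step is a concerted [3,3] rearrangement of an O-allylic thiono compound to the S-allylic thiolo compound. On the sulfur side, the new bond S5-C3 forms, and S5-C9 drops to a single bond, leaving S5 with two single bonds, one to C9 and one to C3. On the oxygen side, O8-C7 breaks, and C9-O8 rises to a double bond, leaving O8 as the carbonyl oxygen on C9. Within the three-carbon chain, C4-C3 drops to a single bond, C7-C4 rises to a double bond, and C7 becomes the terminal methylene carbon. Counted from the reactant at its lowest located minimum: electronic energies, gas phase, geometries from B3LYP-D3(BJ)/def2-SVP throughout. The transition state computed for this step is a boat. This step's barrier reads 34.4 kcal/mol at M06-2X/def2-TZVP and 32.9 kcal/mol at ωB97M-V/def2-TZVP, a move by -1.5 kcal/mol. Its class, 201 steps computed alike, has a median of -1.1 kcal/mol for that change, with eight of ten from -1.5 kcal/mol to -0.6 kcal/mol: this step lies at the lower edge of that span. The rule to carry over to a next step of this class computed alike: barrier at M06-2X/def2-TZVP plus the class's median gives the barrier at ωB97M-V/def2-TZVP, within 0.5 kcal/mol for eight of ten or more of the steps counted. For this step the sum of 34.4 kcal/mol and the median is 33.3 kcal/mol; the barrier at ωB97M-V/def2-TZVP is 32.9 kcal/mol, 0.4 kcal/mol away, within the allowance; without the median the distance is 1.5 kcal/mol. This step is one of the 201 steps counted.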